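Start with the two molecules as drawn. The nitrone `C/[N+:4]([O-:6])=[CH:1]/c1cccc(C(F)(F)F)c1` has its reacting carbon C1 double-bonded to the positively charged N4. C1 carries a hydrogen and an aryl ring, and that ring bears a trifluoromethyl group. N4 carries a methyl group and the negatively charged O6. The alkyne `CS[C:9]#[CH:5]` has two unequal ends. C9 bears a methylthio group through its sulfur, and C5 bears a hydrogen.

Which atoms can meet? The nitrone offers C1 and O6, the alkyne offers C5 and C9, and two pairings are open. One is the substituted carbon at carbon path, drawn as `C/[N+:4]([O-:6])=[CH:1]/c1cccc(C(F)(F)F)c1.CS[C:9]#[CH:5]>>CS[C:9]1=[CH:5][O:6][N:4](C)[C@@H:1]1c1cccc(C(F)(F)F)c1`. Here C1-C9 forms and O6-C5 forms. The other is the substituted carbon at oxygen path, drawn as `C/[N+:4]([O-:6])=[CH:1]/c1cccc(C(F)(F)F)c1.CS[C:9]#[CH:5]>>CS[C:9]1=[CH:5][C@H:1](c2cccc(C(F)(F)F)c2)[N:4](C)[O:6]1`. Here C1-C5 forms and O6-C9 forms. Each product holds a five-membered ring made of C1, N4, O6, C5 and C9. On both paths C1-N4 drops to a single bond and C5-C9 drops to a double bond.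

Which pairing should have the lower barrier? The forecaster reasoned that the trifluoromethyl group on the aryl ring would pull electron density out of the nitrone. It reasoned that the empty orbital on C1 would be the controlling one. It reasoned that the sulfur lone pair would push density into the triple bond and leave C5 the electron-rich end. The forecaster expected that electron-poor C1 would bond to C5 and that O6 would take C9. It thought that the methylthio group would have to approach C1 and its aryl ring on the other path. It judged that a place beside the small O6 would spare the alkyne that approach. The forecaster expected that the substituted carbon at oxygen path would have the lower barrier, and it expected that the gap between the two paths would be clear.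

The setting, unless another is named: electronic energy, ωB97M-V/def2-TZVP//B3LYP-D3(BJ)/def2-SVP, the gas phase, with a barrier measured from the separated molecules. The blind forecast that the substituted carbon at oxygen path would have the lower barrier does not hold: the barrier in electronic energy above the separated molecules at ωB97M-V/def2-TZVP//B3LYP-D3(BJ)/def2-SVP in the gas phase on the substituted carbon at oxygen path, 13.3 kcal/mol, is higher than that on the substituted carbon at carbon path, 12.2 kcal/mol. Concerning the size of the gap, the blind forecast of 3.0 kcal/mol for the gap by which the substituted carbon at oxygen path would lie below the other, both barriers taken in electronic energy above the separated molecules at ωB97M-V/def2-TZVP//B3LYP-D3(BJ)/def2-SVP in the gas phase, came out 4.1 kcal/mol too large.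

How do the two barriers stand when set side by side? Placed next to each other, the barrier in electronic energy above the separated molecules at ωB97M-V/def2-TZVP//B3LYP-D3(BJ)/def2-SVP in the gas phase of the substituted carbon at oxygen path lies 1.1 kcal/mol above that of the substituted carbon at carbon path. The substituted carbon at carbon path is favoured over the substituted carbon at oxygen path, of the paths computed.

What separates the two transition states? Each has a ring of five reacting atoms, C1, N4, O6, C5 and C9. Bond orders are Wiberg bond orders in the IAO basis and charges are IAO charges, at B3LYP-D3(BJ)/def2-SVP. In the calculation, the transition state is early in both paths. On the measures shared by both saddle points, the two paths are about the same in the mean share of their change in bond order that the two forming bonds have made, the charge on C1, the charge on O6 and the synchronicity, all at the transition state.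

What differs, then? The difference lies in the alkyne carbon that meets C1. That carbon is C9 on the substituted carbon at carbon path and C5 on the substituted carbon at oxygen path. The transition state of the former shows a charge of -0.27 e on C9 at the transition state of the substituted carbon at carbon path beside a charge of -0.17 e on C5. Turning to the other path, the transition state shows a charge of -0.29 e on C5 at the transition state of the substituted carbon at oxygen path beside a charge of -0.15 e on C9.

What of the products? Each is a five-membered ring, and they differ in where the methylthio group stands: on the carbon next to C1 in one, on the carbon next to O6 in the other. The reaction energy in electronic energy between the separate, relaxed molecules of the two sides at ωB97M-V/def2-TZVP//B3LYP-D3(BJ)/def2-SVP in the gas phase on the substituted carbon at carbon path, -48.3 kcal/mol, and that on the substituted carbon at oxygen path, -47.8 kcal/mol, are about the same.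

One further question remains on the barriers. The method that supplied the geometries gives its own pair of numbers. The barrier in electronic energy above the separated molecules at B3LYP-D3(BJ)/def2-SVP in the gas phase on the substituted carbon at oxygen path, 9.2 kcal/mol, is higher than that on the substituted carbon at carbon path, 7.8 kcal/mol.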